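Student: What happens, bond by bond, in these two rearrangements, and in which of them does a hydrogen move?

Tutor: Start with the two drawings. The first reaction is `C[CH2:5]OC(O)(O)[CH:12]=[O:8]>>C[CH:5]1OC(O)(O)[CH:12]1[OH:8]`, and the second reaction is `N[C:1]1=[C:2]([OH:9])[CH2:10]N=N1>>[H]/[O+:9]=[C-:2]\[C:1]1(N)N=N[CH2:10]1`.

Take the first reaction and look at what goes in, `C[CH2:5]OC(O)(O)[CH:12]=[O:8]`. It is an open chain. In the middle of the chain stands a carbon that carries two hydroxyl groups, an ethoxy group and an aldehyde group. C5 is the methylene carbon of the ethoxy group: it holds a methyl group, the ether oxygen, H5 and one further hydrogen. C12 is the aldehyde carbon, and O8 is the oxygen doubly bonded to it. Between C5 and C12 lie the ether oxygen and the carbon with the two hydroxyl groups. Now the changes. C5-H5 breaks and O8-H5 forms: the hydrogen leaves the methylene carbon and ends on the aldehyde oxygen. C5-C12 forms, and C12-O8 drops to a single bond. At the transition state C5, H5, O8 and C12 form a ring of four atoms. What comes out is `C[CH:5]1OC(O)(O)[CH:12]1[OH:8]`. A ring is there that the starting chain lacked: it has four members, three carbons and the ether oxygen. The aldehyde group is gone, and a third hydroxyl group stands on the carbon next to the one that already carried two. The methyl group is still on C5.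

All barriers here stand at ωB97M-V/def2-TZVP on geometries from B3LYP-D3(BJ)/def2-SVP in the gas phase; each barrier is counted from the minimum at the reactant end of the path. A frequency calculation at B3LYP-D3(BJ)/def2-SVP gives the zero-point and thermal terms; the temperature is 298.15 K. The first reaction's barrier in kcal/mol: electronic energy 80.9; with zero-point energy 77.7; enthalpy 77.1; free energy (harmonic, 1 atm) 79.0; free energy (low modes after Grimme, 1 M) 78.6.

Now the second reaction. What goes in is `N[C:1]1=[C:2]([OH:9])[CH2:10]N=N1`. It is a ring of five members, three carbons and two nitrogens, and the two nitrogens are doubly bonded to each other. C1 bears an amino group and is bonded to one of these nitrogens. C1 is also doubly bonded to C2, which bears the hydroxyl group with O9. C10 is a methylene carbon that links C2 to the other nitrogen. C10-C2 breaks and C10-C1 forms: the methylene carbon moves from one end of the carbon-carbon double bond to the other end, and it keeps its nitrogen and its two hydrogens. C2-C1 drops to a single bond, and C2-O9 rises to a double bond. At the transition state C1, C2 and C10 form a ring of three atoms, and O9 stands outside that ring. What comes out is `[H]/[O+:9]=[C-:2]\[C:1]1(N)N=N[CH2:10]1`. The ring now has four members, two carbons and two nitrogens. C2 has left the ring and is now a side arm on C1. In the drawing C2 carries a formal negative charge and O9 a formal positive charge; C2 has two neighbours, C1 and O9, and O9 keeps its hydrogen. C1 now holds four single bonds: to the amino nitrogen, to a ring nitrogen, to C10 and to C2.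

From electronic energy to free energy, the second reaction's barrier in kcal/mol reads 84.0 (electronic energy), 81.7 (zero-point energy added), 81.6 (enthalpy), 81.8 (free energy, harmonic, 1 atm), 81.8 (free energy, low modes after Grimme, 1 M). A move of the standard state from 1 atm to 1 M changes neither free-energy barrier: one species goes in and one saddle point comes out in each reaction. Apart from the standard state, the last step moves the first reaction's barrier by -0.4 and the second's by 0.0 kcal/mol: the low modes' treatment after Grimme.

Put the drawings side by side. They are alike in several things. Each makes one new carbon-carbon bond, each turns one double bond of the starting molecule into a single bond, and each ends with a ring of four members. They part in much else. One starts from an open chain and closes a ring; the other starts from a ring of five members and contracts it. One molecule holds oxygen beside carbon and hydrogen; the other holds three nitrogens and a single oxygen. One product is drawn free of formal charges, while the other is drawn with a pair of them on neighbouring atoms. In one a hydrogen changes its partner; in the other a methylene carbon does, and every hydrogen remains where it was. A count of the bonds to hydrogen off the drawings gives eight in the open chain: three in the methyl group, two in the methylene group, two in the hydroxyl groups and one in the aldehyde group. The five-membered ring compound has five: two in the amino group, two in the methylene group and one in the hydroxyl group.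

Read off the drawings, one or more of the bonds that form or break in the first reaction end at a hydrogen atom, in the second reaction none does; both start from one molecule and end as one. For the hydrogen shift with ring closure and the carbon shift with ring contraction, adding zero-point energy moves the first reaction's barrier by -3.2 and the second reaction's by -2.3 kcal/mol: the first reaction's step is the lower by 0.9 kcal/mol. C5-H5 is the bond to hydrogen that breaks, and above 2,500 cm-1 the first reaction has eight modes in the reactant and seven at the saddle point, the second five and five; in both the first count equals the number of bonds to hydrogen atoms. The amino, hydroxyl and methylene hydrogens of the second reaction keep their partners, and of the two zero-point steps the modes above 2,500 cm-1 give -4.9 in the first reaction and 0.0 kcal/mol in the second, 4.9 kcal/mol apart, the lower in the first reaction; all other modes together give +1.7 in the first and -2.3 kcal/mol in the second. In the present pair, as in 79 of 100 pairs of this kind, the reaction with a hydrogen among the atoms whose bonds form or break has the lower zero-point step. The modes above 2,500 cm-1 are the stretches of the bonds to hydrogen; in the first reaction the one such bond that breaks has no stretch of that kind at the saddle point: it has become the motion over the barrier, which carries no zero-point energy: so the first reaction's barrier with zero-point energy falls. Placed among hydrogen transfers of its own kind, the first reaction's zero-point step, -3.2 kcal/mol, lies between the first and the last tenth of the 345 reactions from one molecule, where a hydrogen goes from carbon to oxygen: median -4.1, first and last tenth -5.2 and -2.9 kcal/mol. For the carbon shift through the three-atom ring, -2.3 kcal/mol is the second reaction's zero-point step; the 665 reactions from one molecule with no hydrogen among the atoms whose bonds form or break, whose changing bonds close a ring of three, have a median of -1.8, with the first tenth at -2.6 and the last at -1.0 kcal/mol: it lies between the two tenths. Between the closure of the chain and the contraction of the ring, counted as the first reaction's barrier less the second's, the gap is -3.1 kcal/mol in electronic energy and -3.2 kcal/mol in free energy (low modes after Grimme, 1 M): it has moved by no more than 1.0 kcal/mol.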